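The bonds to make and break, by atom label, can all be read off this drawing: `C[N-:9][N+:2]#[C:5]C(F)(F)F.CN(C)[CH:4]=[CH2:6]>>CN(C)[C@@H:4]1[N:9](C)[N:2]=[C:5](C(F)(F)F)[CH2:6]1`. The step drawn here, read from left to right, is a 1,3-dipolar cycloaddition of a nitrile imine to an alkene.

Two bonds form: C5-C6 and N9-C4. Nothing drawn here breaks outright; the other drawn changes are changes of bond order. C5-N2 is a triple bond in the nitrile imine and drops to a double bond. C6-C4 is the double bond of the alkene and drops to a single bond. N9-N2 is drawn single on both sides.

Now the two molecules. The nitrile imine offers a chain of three reacting atoms: N9, N2 and C5. N9 carries a methyl group and the formal negative charge. N2 carries the formal positive charge and has no substituent. C5 carries the trifluoromethyl group. The alkene offers two carbons: C4 bears a hydrogen and the dimethylamino group, and C6 is a methylene end. The pairing as drawn joins the methyl-bearing nitrogen to the amino-bearing carbon, and the trifluoromethyl-bearing carbon to the methylene end. At the saddle point the reacting atoms form a ring of five atoms.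

The product holds a new five-membered ring, and both formal charges are gone. In it C4 bears the dimethylamino group and is drawn with one configuration, and C5 bears the trifluoromethyl group and its double bond to N2.

On geometries from B3LYP-D3(BJ)/def2-SVP throughout: electronic energies in the gas phase, with barriers from the complex of the two partners. From the separated molecules this step's barrier at M06-2X/def2-TZVP reads 0.7 kcal/mol; they first bind to a complex 3.6 kcal/mol below them, and from that complex the barriers here are counted. 0.0 kcal/mol: by so much this step's barrier moves from M06-2X/def2-TZVP, 4.3 kcal/mol, to ωB97M-V/def2-TZVP, 4.3 kcal/mol. The 285 steps of its class computed alike show -1.0 kcal/mol in the median for that change, eight of ten between -1.4 kcal/mol and -0.5 kcal/mol: this step lies over the upper end of that span. For a next step of this class computed alike: add the class's median to the barrier at M06-2X/def2-TZVP and allow for 0.5 kcal/mol: in eight of ten or more of these steps the sum lay that near the barrier at ωB97M-V/def2-TZVP. For this step the sum is 3.3 kcal/mol and the barrier at ωB97M-V/def2-TZVP 4.3 kcal/mol: 1.0 kcal/mol apart, outside the allowance; with nothing added the two barriers lie 0.0 kcal/mol apart; this step is one of the 285 steps counted.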